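Which bonds have to be made and broken in `O=[C:9]1[CH:8]=[C:4](C(F)(F)F)[C@@H:2]1Cl>>O=[C:9]=[CH:8]/[C:4](C(F)(F)F)=[CH:2]/Cl`? Look at the left side: C9 carries the carbonyl oxygen and sits in a four-membered ring with C8, C4 and C2. C9-C2 breaks, and that opens the ring. C9-C8 rises to a double bond, C4-C2 rises to a double bond, and C8-C4 drops to a single bond. On the right, then, C9 has double bonds to both oxygen and C8. The trifluoromethyl group stays on C4 and the chlorine stays on C2. The step drawn here, read from left to right, is an electrocyclic ring opening of a cyclobutenone to a vinylketene.

What do you want to know about this step? How high is the barrier, what is the reaction energy, and how far does each number differ from one level of theory to another? The saddle point and the minima on both sides were optimised at B3LYP-D3(BJ)/def2-SVP, and each of the other levels here is a single point on those structures.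

Before the numbers, the convention: what follows is electronic energy at B3LYP-D3(BJ)/def2-SVP in the gas phase wherever nothing else is named, with each barrier counted from the reactant at its lowest located minimum. So how high is the barrier? The calculation gives a 22.2 kcal/mol barrier in electronic energy above the reactant at its lowest located minimum at B3LYP-D3(BJ)/def2-SVP in the gas phase. And the two sides of the reaction? Between them you find a -5.3 kcal/mol reaction energy in electronic energy between the separate, relaxed molecules of the two sides at B3LYP-D3(BJ)/def2-SVP in the gas phase.

Begin with the two levels that differ from B3LYP-D3(BJ)/def2-SVP in basis set alone. What comes out with B3LYP-D3(BJ)/6-31G(d)? You get a 22.9 kcal/mol barrier in electronic energy above the reactant at its lowest located minimum at B3LYP-D3(BJ)/6-31G(d)//B3LYP-D3(BJ)/def2-SVP in the gas phase. For the two sides you get a -3.2 kcal/mol reaction energy in electronic energy between the separate, relaxed molecules of the two sides at B3LYP-D3(BJ)/6-31G(d)//B3LYP-D3(BJ)/def2-SVP in the gas phase. Set against B3LYP-D3(BJ)/def2-SVP, B3LYP-D3(BJ)/6-31G(d)//B3LYP-D3(BJ)/def2-SVP moves the barrier, counted from the reactant at its lowest located minimum, by 0.6 kcal/mol, which counts as about the same, both in electronic energy in the gas phase.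

And what about B3LYP-D3(BJ)/def2-TZVP? Here the saddle point stands at a 21.3 kcal/mol barrier in electronic energy above the reactant at its lowest located minimum at B3LYP-D3(BJ)/def2-TZVP//B3LYP-D3(BJ)/def2-SVP in the gas phase. The two sides come to a -6.3 kcal/mol reaction energy in electronic energy between the separate, relaxed molecules of the two sides at B3LYP-D3(BJ)/def2-TZVP//B3LYP-D3(BJ)/def2-SVP in the gas phase. Set against B3LYP-D3(BJ)/def2-SVP, B3LYP-D3(BJ)/def2-TZVP//B3LYP-D3(BJ)/def2-SVP moves the barrier, counted from the reactant at its lowest located minimum, by 1.0 kcal/mol, which counts as about the same, both in electronic energy in the gas phase.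

Three levels remain, each with a different functional, and you can take them in turn. With PBE0-D3(BJ)/def2-SVP you have a 24.8 kcal/mol barrier in electronic energy above the reactant at its lowest located minimum at PBE0-D3(BJ)/def2-SVP//B3LYP-D3(BJ)/def2-SVP in the gas phase. Its figure for the two sides is a -1.0 kcal/mol reaction energy in electronic energy between the separate, relaxed molecules of the two sides at PBE0-D3(BJ)/def2-SVP//B3LYP-D3(BJ)/def2-SVP in the gas phase. Set against B3LYP-D3(BJ)/def2-SVP, PBE0-D3(BJ)/def2-SVP//B3LYP-D3(BJ)/def2-SVP raises the barrier, counted from the reactant at its lowest located minimum, by 2.6 kcal/mol, both in electronic energy in the gas phase.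

What does ωB97X-D/def2-SVP give? You find a 27.2 kcal/mol barrier in electronic energy above the reactant at its lowest located minimum at ωB97X-D/def2-SVP//B3LYP-D3(BJ)/def2-SVP in the gas phase. Beside it stands a 0.0 kcal/mol reaction energy in electronic energy between the separate, relaxed molecules of the two sides at ωB97X-D/def2-SVP//B3LYP-D3(BJ)/def2-SVP in the gas phase. Set against B3LYP-D3(BJ)/def2-SVP, ωB97X-D/def2-SVP//B3LYP-D3(BJ)/def2-SVP raises the barrier, counted from the reactant at its lowest located minimum, by 5.0 kcal/mol, both in electronic energy in the gas phase.

And what of M06-2X/6-311+G(d,p), with a new functional and a new basis set at once? There you meet a 25.4 kcal/mol barrier in electronic energy above the reactant at its lowest located minimum at M06-2X/6-311+G(d,p)//B3LYP-D3(BJ)/def2-SVP in the gas phase. For the two sides it has a -3.7 kcal/mol reaction energy in electronic energy between the separate, relaxed molecules of the two sides at M06-2X/6-311+G(d,p)//B3LYP-D3(BJ)/def2-SVP in the gas phase. Set against B3LYP-D3(BJ)/def2-SVP, M06-2X/6-311+G(d,p)//B3LYP-D3(BJ)/def2-SVP raises the barrier, counted from the reactant at its lowest located minimum, by 3.2 kcal/mol, both in electronic energy in the gas phase.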